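Notes to self on this step, kept for later. The forecaster had the drawn structures, the bonds that change, the level and the medium. It had no number of the calculation, so no energy, no length and no bond order. I start from what it had in front of it.

The step as drawn: `CC[S@@:9]([CH2:6][CH3:1])=[N:5]S(=O)(=O)c1ccccc1Cl>>[CH2:1]=[CH2:6].CC[S:9][NH:5]S(=O)(=O)c1ccccc1Cl`.

As drawn, from left to right, this step is a syn elimination of a sulfilimine over five centres, the nitrogen taking the beta hydrogen, giving an alkene and a sulfenamide.

Reading the left side: S9 bears two ethyl groups and is double-bonded to N5. N5 carries a sulfonyl group with a chlorophenyl ring on it. Only one ethyl group takes part. Its C6 is bonded to S9, its C1 is bonded to C6, and H1 is bonded to C1. The other ethyl group stays on S9 from one side to the other. Reading the right side: two molecules, the small alkene and a sulfenamide in which S9 is bonded to N5 and N5 now holds the former H1. The drawn changes are these: H1-N5 forms, H1-C1 breaks, C6-S9 breaks, N5-S9 drops to a single bond, and C1-C6 rises to a double bond.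

Now the forecast, in short. The forecaster pictured S9, C6, C1, H1 and N5 in one comfortable cyclic arrangement. It reasoned that this arrangement would add no cost beyond the intrinsic price of breaking a carbon-sulfur bond and a carbon-hydrogen bond in one step. The forecaster argued that the sulfonyl group would make N5 a weaker base than an unsubstituted imine nitrogen, and that this would raise the cost of moving the hydrogen. It reasoned that the same group should weaken the bonding at sulfur and make C6-S9 easier to stretch. The forecaster assumed that carbanion-like character on C1 would stay limited because the ethylene would carry no aryl or carbonyl group to stabilize it. The forecaster concluded that these effects would leave the barrier at one definite figure. At the saddle point both C6-S9 and H1-C1 should be clearly stretched and still unbroken, and the forecaster guessed a length for each. The forecaster thought bond making and bond breaking would be balanced, so it expected a central transition state.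

The calculation comes next, energies to begin with: energies are given in electronic energy with zero-point energy at ωB97M-V/def2-TZVP//B3LYP-D3(BJ)/def2-SVP in the gas phase and a barrier is counted from the reactant at its lowest located minimum, unless something else is named. Between the two sides of the step the calculation has a reaction energy of 3.7 kcal/mol in electronic energy with zero-point energy between the separate, relaxed molecules of the two sides at ωB97M-V/def2-TZVP//B3LYP-D3(BJ)/def2-SVP in the gas phase. For the climb, keeping the structures of the saddle point and of the minima on both sides as B3LYP-D3(BJ)/def2-SVP gave them, the barrier in electronic energy with zero-point energy above the reactant at its lowest located minimum in the gas phase is 19.5 kcal/mol at B3LYP-D3(BJ)/def2-SVP, 22.6 kcal/mol at B3LYP-D3(BJ)/6-31G(d), 24.8 kcal/mol at M06-2X/6-311+G(d,p), 26.8 kcal/mol at M06-2X/6-31G(d) and 31.0 kcal/mol at ωB97M-V/def2-TZVP. The blind forecast of 27.0 kcal/mol for the barrier in electronic energy with zero-point energy above the reactant at its lowest located minimum at ωB97M-V/def2-TZVP//B3LYP-D3(BJ)/def2-SVP in the gas phase proved 4.0 kcal/mol too low.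

On to the geometry, one breaking bond at a time. The optimised structures have H1-C1 at 1.10 Å at the reactant end of the path, and the saddle point has H1-C1 at 1.29 Å at the transition state. The forecast of 1.40 Å for H1-C1 proved 0.11 Å too long. The bond to sulfur goes from C6-S9 at 1.83 Å at the reactant end of the path to C6-S9 at 2.41 Å at the transition state. The forecast of 2.30 Å for C6-S9 proved 0.11 Å too short, which counts as a hit. The new bond to hydrogen shows H1-N5 at 1.41 Å, and the path ends with H1-N5 at 1.02 Å at the product end of the path. The atoms from H1 to S9 are described by an angle H1-C1-C6-S9 of 4° at the transition state.

What does the motion over the saddle look like? The path has a single stage, with a single imaginary frequency of 876i cm-1 at the saddle point. H1-N5 makes up 54% of the stretching of the three forming and breaking bonds in the imaginary mode, and H1-C1 makes up 44% of the stretching of the three forming and breaking bonds in the imaginary mode. C6-S9 makes up 1% of the stretching of the three forming and breaking bonds in the imaginary mode.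

Next the electrons, where by bond order is meant the Wiberg bond order in the IAO basis, by charge the IAO charge, at B3LYP-D3(BJ)/def2-SVP. The saddle point carries an H1-C1 bond order of 0.52 at the transition state, an H1-N5 bond order of 0.36 and a C6-S9 bond order of 0.43. The bond order of C6-S9 at the transition state, 0.43, is smaller than that of H1-C1, 0.52. The bond between the two carbons shows a C1-C6 bond order of 1.38 at the transition state.

How far has each bond come? For the two bonds to hydrogen, H1-C1 has covered 45% of the way to its product bond order, and H1-N5 has covered 42% of the way to its product bond order. For the bond to sulfur, C6-S9 has covered 54% of the way to its product bond order. At the transition state, H1-C1 and H1-N5 are about equally far along, and along the path H1-C1 and H1-N5 change together. On average the three forming and breaking bonds stand at 47% of their change in bond order at the transition state, and the step has a synchronicity of 0.93 at the transition state. On the look of the transition state, the blind forecast that the transition state would be central holds: the saddle point is central.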